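`C1CC1[C:8](C1CC1)=[CH:3][CH2:4][N:5]=[N+:2]=[N-:1]`

What has to happen for N1-C8 to be made and N5-C4 to be broken in `C1CC1[C:8](C1CC1)=[CH:3][CH2:4][N:5]=[N+:2]=[N-:1]>>C1CC1[C:8](C1CC1)([N:1]=[N+:2]=[N-:5])[CH:3]=[CH2:4]`, and what stands at those atoms?

The step drawn here, read from left to right, is a [3,3]-sigmatropic shift of an allylic azide (Winstein rearrangement).

The reactant `[N-:1]=[N+:2]=[N:5][CH2:4][CH:3]=[C:8](C1CC1)C1CC1` is an azide on a three-carbon chain. N5 is bonded to the methylene carbon C4, C4 is bonded to C3, which bears one hydrogen, and C3 is joined by a double bond to C8. C8 stands at the other end of the chain from the azide and carries two cyclopropyl groups and no hydrogen. The azide runs N5, N2, N1, with the formal positive charge on the central N2 and the formal negative charge on the terminal N1. In the product `[CH2:4]=[CH:3][C:8]([N:1]=[N+:2]=[N-:5])(C1CC1)C1CC1`, N1-C8 is the new bond and N5-C4 is lost. C4-C3 rises to a double bond and C3-C8 drops to a single bond, which leaves a vinyl group on C8, with C4 as its methylene end. C8 now has four single bonds: to N1, to C3 and to the two cyclopropyl groups. The azide runs N1, N2, N5 outward from carbon, and the terminal N5 carries the formal negative charge.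

A reaction energy is the difference between the reactant and the product, each at its lowest located minimum; electronic energies in the gas phase are used throughout; one set of geometries, optimised at B3LYP-D3(BJ)/def2-SVP, serves both levels. This step's reaction energy reads 1.8 kcal/mol at B3LYP-D3(BJ)/def2-SVP and 0.2 kcal/mol at ωB97M-V/def2-TZVP: a shift of -1.6 kcal/mol. For this class (108 counted steps), the same change of level shifts the reaction energy by -1.6 kcal/mol in the median, by -2.5 kcal/mol to -0.5 kcal/mol in eight of ten; this step is among those counted and lies inside that span. Given a further step of the class, its reaction energy at B3LYP-D3(BJ)/def2-SVP less 1.6 kcal/mol stands for the one at ωB97M-V/def2-TZVP, give or take 1.1 kcal/mol, as far as that span reaches from the median; that margin is on the change of level alone. On this step 1.8 kcal/mol less 1.6 kcal/mol gives 0.2 kcal/mol, which is the value computed at ωB97M-V/def2-TZVP to the tenth.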